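`[BH3-:1][NH3+:7].CC(C)(CC#N)[CH:2]=[O:5]>>[BH2:1][NH2:7].CC(C)(CC#N)[CH2:2][OH:5]`

`[BH3-:1][NH3+:7].CC(C)(c1ccco1)[CH:2]=[O:5]>>[BH2:1][NH2:7].CC(C)(c1ccco1)[CH2:2][OH:5]`

Taken from left to right as drawn, the one reaction is a transfer of two hydrogens from an amine borane to a carbonyl group and so is the other.

The cyanomethyl member and the 2-furyl member start from the same amine borane, in which boron B1 is joined to nitrogen N7, and each pairs it with an aldehyde whose carbonyl carbon C2 carries a double bond to oxygen O5. On the right-hand side of each reaction stand two molecules: the boron-nitrogen molecule holding B1 and N7, with two hydrogens gone from it, and the primary alcohol that comes from the aldehyde. The bond changes are the same for both members. The right-hand side has two bonds that the left-hand side lacks, H7-O5 and H1-C2. Two bonds of the left-hand side are gone, H7-N7 and B1-H1. C2-O5 drops to a single bond. One group differs between the members: in the cyanomethyl member it is a methylene carbon bearing a cyano group, and in the 2-furyl member a furan ring attached through the ring carbon next to its oxygen. On both sides of each reaction, this group is attached to the quaternary carbon that also bears C2 and two methyl groups. It therefore stands on none of the atoms whose bonds change and next to none of them, with that quaternary carbon between it and C2.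

Lower means further towards the negative; at 1.0 kcal/mol or less apart, two reaction energies are too close to call; the four numbers rest on the structures optimised at B3LYP-D3(BJ)/def2-SVP; either member's reaction energy is a difference between the separate, relaxed molecules of the two sides: right-hand side less left-hand side; only the level changes; the reaction energies stay electronic and in the gas phase.

The cyanomethyl member's reaction energy at B3LYP-D3(BJ)/def2-SVP amounts to -22.6 kcal/mol, the 2-furyl member's to -23.9 kcal/mol, so that the 2-furyl member lies 1.3 kcal/mol lower.

Taken at B3LYP-D3(BJ)/def2-TZVP, the reaction energy is -23.1 kcal/mol in the cyanomethyl member's case and -23.7 kcal/mol in the 2-furyl member's: too close to call, the difference being 0.6 kcal/mol.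

The difference, the 2-furyl member's reaction energy less the cyanomethyl member's, is itself a reaction energy: that of a formal exchange, the 2-furyl member's reaction run forwards and the cyanomethyl member's run backwards.

Putting B3LYP-D3(BJ)/def2-TZVP in place of B3LYP-D3(BJ)/def2-SVP shifts the cyanomethyl member's reaction energy by -0.5 kcal/mol and the 2-furyl member's by +0.2 kcal/mol; the difference between the two changes by 0.7 kcal/mol, from -1.3 kcal/mol to -0.6 kcal/mol.

In this class, where 271 pairs of 249 reactions are counted, signs aside, the median is 0.5 kcal/mol for a reaction energy's shift and 0.4 kcal/mol for a difference's change, and 1.0 kcal/mol bounds the change in eight pairs out of ten; a lower member is named at B3LYP-D3(BJ)/def2-SVP in 198 pairs; at B3LYP-D3(BJ)/def2-TZVP that member stays lower in 187, gives way in none, and the call is too close in 11; this pair was itself counted.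

Given a further pair from this class, take the difference at B3LYP-D3(BJ)/def2-TZVP to be its value at B3LYP-D3(BJ)/def2-SVP: within 1.0 kcal/mol of that value eight times out of ten; the lower member stays the lower in 187 of 198 pairs that can be ranked; one reaction energy alone shifts by 0.5 kcal/mol in the median, more than the 0.4 kcal/mol of a difference but short of double; the counts compare one setting with the other and give no verdict on either level.

This pair: a change of 0.7 kcal/mol in the difference, within the 1.0 kcal/mol that covers eight pairs in ten; at B3LYP-D3(BJ)/def2-SVP the lower reaction energy belongs to the 2-furyl member; at B3LYP-D3(BJ)/def2-TZVP the call is too close.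

How often such an estimate holds was counted on some computed cases of the class; for further cases it may hold less often.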